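I begin with what is drawn: `CO[c:5]1[cH:4][cH:7]o[cH:9]1.C/[N:2]=[CH:6]/C1CC1>>CO[C:5]1=[CH:4][C@H:7]2O[C@@H:9]1[C@@H:6](C1CC1)[N:2]2C`. A methoxy group sits on C5. C5 is bonded to C9 and C4. C9 and C7 are the two ring carbons bonded to the ring oxygen. On the other partner, the imine carbon C6 carries a cyclopropyl group and N2 carries a methyl group.

The step drawn here, read from left to right, is a hetero-Diels-Alder reaction of a diene with a heterodienophile.

I commit to the bonds now. Two bonds form: C9-C6 and C7-N2. C6-N2 drops to a single bond. C9-C5 drops to a single bond. C4-C7 drops to a single bond. C5-C4 rises to a double bond. The reacting atoms form a ring of six atoms at the transition state, in the endo arrangement.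

How high should this climb be? The forecaster reasoned that the methoxy group would donate electron density and make C9 the most nucleophilic ring carbon. It expected C9 to meet the electrophilic imine carbon C6, and that matched polarity should bring the barrier down. The forecaster thought the imine a weak electrophile. It reasoned that the ring would have to surrender its special stabilization. The forecaster concluded that the barrier would stand above that of a typical diene with an activated alkene.

I need an actual energy now. What follows is electronic energy at ωB97M-V/def2-TZVP on geometries from B3LYP-D3(BJ)/def2-SVP in the gas phase, with each barrier counted from the separated molecules, wherever nothing else is named. The calculation gives a barrier of 27.2 kcal/mol above the separated molecules, in electronic energy at ωB97M-V/def2-TZVP//B3LYP-D3(BJ)/def2-SVP in the gas phase. The blind forecast of 27.0 kcal/mol for the barrier in electronic energy above the separated molecules at ωB97M-V/def2-TZVP//B3LYP-D3(BJ)/def2-SVP in the gas phase lies 0.2 kcal/mol under the calculated value and counts as a hit.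

Next I ask where the count starts. The two partners also form a complex at the reactant end of the path. From that minimum I get a barrier of 30.9 kcal/mol above the complex of the two partners, in electronic energy at ωB97M-V/def2-TZVP//B3LYP-D3(BJ)/def2-SVP in the gas phase.

How far apart do the two zeros lie? Counted from the complex of the two partners the barrier in electronic energy at B3LYP-D3(BJ)/def2-SVP in the gas phase is 5.8 kcal/mol higher than counted from the separated molecules. The depth of the complex is no sharp number here: in a double-zeta basis close partners borrow each other's basis functions, and that lowers both the complex and the transition state by a few kcal/mol against the separated molecules.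

Now I hold the structures fixed and change the method. Level after level on the same structures (the saddle point and the minima on both sides, from B3LYP-D3(BJ)/def2-SVP), the barrier in electronic energy above the separated molecules in the gas phase reads 24.7 kcal/mol at B3LYP-D3(BJ)/def2-SVP, 28.1 kcal/mol at ωB97X-D/6-311+G(d,p), 25.5 kcal/mol at ωB97X-D/def2-SVP and 27.2 kcal/mol at ωB97M-V/def2-TZVP. I take the shifts one at a time. Set against B3LYP-D3(BJ)/def2-SVP, ωB97X-D/6-311+G(d,p)//B3LYP-D3(BJ)/def2-SVP raises the barrier, counted from the separated molecules, by 3.4 kcal/mol; both barriers are in electronic energy in the gas phase. For the other one, set against B3LYP-D3(BJ)/def2-SVP, ωB97X-D/def2-SVP//B3LYP-D3(BJ)/def2-SVP moves the barrier, counted from the separated molecules, by 0.8 kcal/mol: the two values count as about the same; both barriers are in electronic energy in the gas phase.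

That leaves the destination. The forecaster reasoned that the two new sigma bonds would outweigh the lost pi bonds. It expected the lost ring stabilization and the oxygen bridge to eat into that gain. It also expected the new carbon-nitrogen bond to be weaker than a carbon-carbon bond. The step should end downhill.

The path closes with a -4.0 kcal/mol reaction energy between the minima at the two ends of the path, in electronic energy at ωB97M-V/def2-TZVP//B3LYP-D3(BJ)/def2-SVP in the gas phase. The same two minima show a 2.5 kcal/mol reaction energy between the minima at the two ends of the path, in electronic energy at B3LYP-D3(BJ)/def2-SVP in the gas phase. The separate molecules show a -7.7 kcal/mol reaction energy between the separate, relaxed molecules of the two sides, in electronic energy at ωB97M-V/def2-TZVP//B3LYP-D3(BJ)/def2-SVP in the gas phase. The blind forecast of -10.0 kcal/mol for the reaction energy in electronic energy between the separate, relaxed molecules of the two sides at ωB97M-V/def2-TZVP//B3LYP-D3(BJ)/def2-SVP in the gas phase lies 2.3 kcal/mol under the calculated value.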